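The first thought on seeing the two structures would go to the sulfur atom of one and the peroxide link of the other. The reaction as drawn is `CC[S@:1](=O)COC(C)=O.C[C:9](=[O:4])[O:8][OH:2]>>CC[S@:1](=O)(COC(C)=O)=[O:2].C[C:9]([OH:4])=[O:8]`. The step drawn here, read from left to right, is an oxidation of a sulfoxide to a sulfone by a peracid. In the labels of that drawing, partner A is `CC[S@:1](=O)COC(C)=O`, which bears S1, and partner B is `C[C:9](=[O:4])[O:8][OH:2]`, which bears O2 (whose hydrogen is called H2 in this text), O4, O8 and C9. In partner A, S1 carries an ethyl group, a doubly bonded oxygen and a methylene joined through oxygen to an acetyl group. In partner B, C9 carries a methyl group, the doubly bonded O4 and the single-bonded O8; O8 is joined to O2, and O2 carries H2. On the product side, S1 bears O2 as a second doubly bonded oxygen, and the acid has the former H2 on O4. S1-O2 and H2-O4 form, while O2-H2 and O2-O8 break. C9-O4 drops to a single bond, and O8-C9 rises to a double bond.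

The forecaster pictured S1 attacking O2 with its lone pair along the axis of the oxygen-oxygen bond. The forecaster reasoned that this bond should break toward O8 and that H2 should migrate to O4 in the same motion. The forecaster argued that an already oxidised sulfur should hold its remaining lone pair tightly. It reasoned that the ester group of the substituent should pull further density away from S1. Both effects should leave S1 a weak nucleophile and should push the barrier up. Against that, the peracid was thought to be a good oxidant, since the acetyl group should stabilise the charge developing on O8 and O4 should be well placed to take the proton. The figure for the barrier above the encounter complex would come from weighing these two sides. The forecaster expected the oxygen-oxygen bond to be markedly stretched at the saddle point and the sulfur-oxygen bond to be only partly made, since a weak nucleophile would have to come close before the peroxide bond gave way. It expected the proton transfer to trail the heavy atoms, with H2 still mostly bound to O2 yet clearly on its way to O4. The forecaster concluded that the transition state should be central, with bond breaking advanced and both bond formation and proton transfer incomplete.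

The optimised saddle point has S1-O2 measuring 2.16 Å at the transition state. The forecast of 2.00 Å for S1-O2 is 0.16 Å shorter than the calculated value. On the side of the proton, the same structure has H2-O4 measuring 1.70 Å. The forecast of 1.45 Å for H2-O4 is 0.25 Å shorter than the calculated value. For the hydrogen itself, O2-H2 at the transition state, 1.00 Å, is shorter than H2-O4, 1.70 Å. The peroxide link appears with O2-O8 measuring 1.43 Å at the reactant end of the path and O2-O8 measuring 1.78 Å at the transition state.

The next question is how far each bond has come, and here by bond order is meant the Wiberg bond order in the IAO basis, by charge the IAO charge, at B3LYP-D3(BJ)/def2-SVP. The two forming bonds stand at an S1-O2 bond order of 0.32 at the transition state and an H2-O4 bond order of 0.12. The two breaking bonds stand at an O2-H2 bond order of 0.73 and an O2-O8 bond order of 0.53. Around C9 the structure has an O8-C9 bond order of 1.27 and a C9-O4 bond order of 1.62. S1-O2 has covered 29% of the way to its product bond order, and H2-O4 has covered 9% of the way to its product bond order. O2-H2 has covered 5% of the way to its product bond order, and O2-O8 has covered 45% of the way to its product bond order. On average the four forming and breaking bonds stand at 22% of their change in bond order. The blind forecast that the transition state would be central does not hold: the transition state is early. Along the path the bonds change in one stage. Within that stage, along the path S1-O2 lags behind O2-O8, and along the path S1-O2 changes before H2-O4. Along the path H2-O4 and O2-H2 change together. Between the two molecules, partner A has given up 0.38 e of charge at the transition state, and partner B has taken up 0.38 e of charge at the transition state.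

The energies come last, and barriers are counted from the complex of the two partners; unless something else is named they are given in electronic energy, in the gas phase, at ωB97M-V/def2-TZVP//B3LYP-D3(BJ)/def2-SVP. For the step as a whole, the calculation gives a reaction energy of -75.6 kcal/mol in electronic energy between the minima at the two ends of the path at ωB97M-V/def2-TZVP//B3LYP-D3(BJ)/def2-SVP in the gas phase. Deforming the two molecules into their saddle-point shapes costs an electronic distortion energy of partner A of 4.3 kcal/mol at B3LYP-D3(BJ)/def2-SVP in the gas phase and an electronic distortion energy of partner B of 21.6 kcal/mol at B3LYP-D3(BJ)/def2-SVP in the gas phase. Their contact at that geometry brings an electronic interaction energy of -22.1 kcal/mol between the two distorted partners at the transition state at B3LYP-D3(BJ)/def2-SVP in the gas phase. Next comes a barrier in electronic energy above the separated molecules at B3LYP-D3(BJ)/def2-SVP in the gas phase that comes to 3.8 kcal/mol. The climb from the complex comes out as a barrier in electronic energy above the complex of the two partners at ωB97M-V/def2-TZVP//B3LYP-D3(BJ)/def2-SVP in the gas phase that comes to 25.4 kcal/mol. The blind forecast of 24.0 kcal/mol for the barrier in electronic energy above the complex of the two partners at ωB97M-V/def2-TZVP//B3LYP-D3(BJ)/def2-SVP in the gas phase lies 1.4 kcal/mol under the calculated value and counts as a hit.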